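`CC[C:3](C)=[N+:5]=[N-:4].FC[C:2]#[CH:6]`

Take a look at the board with me. What sits on the carbon that carries the two nitrogens? In all four members you find a methyl group on C3, and beside it the group that varies: ethyl, methoxycarbonyl, phenyl or acetyl. The partner stays the same. It is an alkyne whose C2 bears a fluoromethyl group and whose C6 bears a hydrogen. Here is the ethyl member as drawn: `CC[C:3](C)=[N+:5]=[N-:4].FC[C:2]#[CH:6]>>CC[C@:3]1(C)[N:5]=[N:4][C:2](CF)=[CH:6]1`.

Now read the bonds off that drawing. C3 is double-bonded to N5, N5 carries the formal plus charge, and N4 at the end of the chain carries the formal minus charge. Two bonds form, C3-C6 and N4-C2. C3-N5 drops to a single bond. The triple bond between C2 and C6 ends up as a double bond. On the product side you count a ring of five atoms: C3, N5, N4, C2 and C6. The reacting atoms form a ring of five atoms at the transition state as well.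

The other three reactants carry the same two nitrogens and differ in what stands on C3. You see them here: `COC(=O)[C:3](C)=[N+:5]=[N-:4]`, `C[C:3](=[N+:5]=[N-:4])c1ccccc1` and `CC(=O)[C:3](C)=[N+:5]=[N-:4]`. How do they group? In the methoxycarbonyl member and the acetyl member a carbonyl carbon is bonded straight to C3. Those two differ at the carbonyl carbon itself, which bears a methoxy oxygen in the first and a methyl group in the second. In the phenyl member a carbon of the benzene ring is bonded to C3. In the ethyl member C3 bears a methylene carbon, and both groups on C3 are alkyl groups. That gives three kinds of neighbour on C3: a saturated carbon, a ring carbon and a carbonyl carbon.

What can you say before any energy is known? The forecaster judged the alkyne to be mildly electron-poor. It reasoned that the filled orbital of C3 would control the reaction by attacking the alkyne. Whatever raised the electron density on C3 should speed the reaction. Whatever delocalized or withdrew that density should raise the barrier. With only alkyl groups on C3, the ethyl member should have the lowest barrier. The phenyl ring should spread the charge but should also raise the donor orbital, and the forecaster expected that this member would sit second. Both carbonyl groups should leave C3 less nucleophilic, and the forecaster expected that these two members would suffer most. The forecaster argued that the ketone would withdraw more strongly than the ester, since the methoxy oxygen would donate back into its carbonyl. The acetyl member should then have the highest barrier, and the methoxycarbonyl member should have the one just below it.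

Now you need numbers, and the convention behind them comes first. Energies are given in electronic energy at ωB97M-V/def2-TZVP//B3LYP-D3(BJ)/def2-SVP in the gas phase and a barrier is counted from the separated molecules, unless something else is named. How high are the four barriers? The blind forecast that the barriers would rise in the order the ethyl member, the phenyl member, the methoxycarbonyl member and the acetyl member holds as far as the calculation tells them apart: in rising order of the barrier in electronic energy above the separated molecules at ωB97M-V/def2-TZVP//B3LYP-D3(BJ)/def2-SVP in the gas phase: the ethyl member, 7.7 kcal/mol; the phenyl member, 11.7 kcal/mol; the acetyl member, 13.7 kcal/mol, and the methoxycarbonyl member, 14.3 kcal/mol, about the same. Across the series the calculation finds a range of 6.6 kcal/mol between the lowest and the highest value of the barrier in electronic energy above the separated molecules at ωB97M-V/def2-TZVP//B3LYP-D3(BJ)/def2-SVP in the gas phase in the series. Beside it stands a range of 6.2 kcal/mol between the lowest and the highest value of the barrier in electronic energy above the separated molecules at B3LYP-D3(BJ)/def2-SVP in the gas phase in the series.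

Which other quantity changes from member to member? Begin with the overall step. In rising order of the reaction energy in electronic energy between the separate, relaxed molecules of the two sides at ωB97M-V/def2-TZVP//B3LYP-D3(BJ)/def2-SVP in the gas phase: the ethyl member, -62.6 kcal/mol; the phenyl member, -55.4 kcal/mol; the acetyl member, -51.7 kcal/mol, and the methoxycarbonyl member, -51.2 kcal/mol, about the same. Does the reaction energy go along with the barrier here? Among the four members, in every pair that differs in both, the lower barrier in electronic energy above the separated molecules at ωB97M-V/def2-TZVP//B3LYP-D3(BJ)/def2-SVP in the gas phase goes with the lower reaction energy between the separate, relaxed molecules of the two sides.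

Now go to the transition state itself. Charges are IAO charges and bond orders are Wiberg bond orders in the IAO basis, at B3LYP-D3(BJ)/def2-SVP. The transition state is early in all four members. How far have the two new bonds come? C3-C6 stands at 28% of its change in bond order at the transition state of the ethyl member, and N4-C2 stands at 18% of its change in bond order. Beside these figures, C3-C6 stands at 32% of its change in bond order at the transition state of the methoxycarbonyl member, and N4-C2 stands at 23% of its change in bond order. Then, C3-C6 stands at 31% of its change in bond order at the transition state of the phenyl member, and N4-C2 stands at 22% of its change in bond order. And C3-C6 stands at 32% of its change in bond order at the transition state of the acetyl member, and N4-C2 stands at 23% of its change in bond order.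

And the distance between N4 and C2 at that point? In rising order of the length of N4-C2 at the transition state: the acetyl member, 2.30 Å, and the methoxycarbonyl member, 2.31 Å, and the phenyl member, 2.33 Å, about the same; the ethyl member, 2.43 Å.

Now the charge on C3. In rising order of the charge on C3 at the transition state: the acetyl member, 0.00 e, and the methoxycarbonyl member, 0.00 e, about the same; the ethyl member, 0.04 e, and the phenyl member, 0.04 e, about the same. Does the charge on C3 at the transition state go along with the barrier? Among the four members, in every pair that differs in both, the lower barrier in electronic energy above the separated molecules at ωB97M-V/def2-TZVP//B3LYP-D3(BJ)/def2-SVP in the gas phase goes with the more positive charge on C3 at the transition state; in one further pair the barrier differs though that charge does not.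

Turn now to N4, the terminal nitrogen. The optimised saddle points carry a charge of -0.13 e on N4 at the transition state of the ethyl member and a charge of -0.08 e on N4 at the transition state of the methoxycarbonyl member. Alongside them come a charge of -0.11 e on N4 at the transition state of the phenyl member and a charge of -0.09 e on N4 at the transition state of the acetyl member. Does the charge on N4 go along with the barrier? Among the four members, in every pair that differs in both, the lower barrier in electronic energy above the separated molecules at ωB97M-V/def2-TZVP//B3LYP-D3(BJ)/def2-SVP in the gas phase goes with the more negative charge on N4 at the transition state; in two further pairs the barrier differs though that charge does not.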